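For the step `[H]/N=[C:7](/[N:5]=[C:3]=N)[O:6]C>>[H]/N=[C:3](\[N:5]=[C:7]=N)[O:6]C`, how high is the barrier in two kinds of calculation, and what does that say for a next step of its class? Its class: steps of two public data sets, computed anew, in which bonds between the same elements form, break and change their order in the same pattern.

O6-C3 has to be made and C7-O6 has to be broken. The reactant is an open chain of carbon and nitrogen atoms. C7 carries three partners: O6, N5 and an imine nitrogen, which is double bonded to C7 and bears one hydrogen. O6 bears a methyl group, and this methyl group stays on O6 on both sides of the arrow. N5 is double bonded to C3, and C3 has a second double bond to a terminal nitrogen with one hydrogen of its own. N5, C3 and that terminal nitrogen make up a carbodiimide unit. No atom carries a formal charge.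

In the step, the methoxy group passes from C7 to C3 across N5. C7-O6 breaks and O6-C3 forms. N5-C3 drops to a single bond, and C7-N5 rises to a double bond. No hydrogen changes its partner. At the saddle point the reacting atoms C7, N5, C3 and O6 form a ring of four atoms.

In the product, C3 bears O6, N5 and a double bond to the nitrogen that was terminal, now an imine nitrogen. C7 is the centre of a new carbodiimide unit, with double bonds to N5 and to the nitrogen that was its imine nitrogen. As drawn, the imine hydrogen stands trans to N5 in the reactant and cis to N5 in the product.

Gas phase, electronic energies, barriers from the minimum at the reactant end of the path; the geometries come from B3LYP-D3(BJ)/def2-SVP. Between B3LYP/def2-SVP and B3LYP-D3(BJ)/def2-SVP this step's barrier moves by -0.7 kcal/mol: from 39.2 kcal/mol to 38.5 kcal/mol. That move has a median of -0.7 kcal/mol in its class (72 steps computed alike) and runs from -1.3 kcal/mol to -0.2 kcal/mol in eight of ten: this step lies inside that span. Add the class's median to a barrier at B3LYP/def2-SVP: in eight of ten or more of these steps the sum lay within 0.6 kcal/mol of the barrier at B3LYP-D3(BJ)/def2-SVP; on a next step of the class allow for as much. For this step the sum is 38.5 kcal/mol and the barrier at B3LYP-D3(BJ)/def2-SVP 38.5 kcal/mol: 0.0 kcal/mol apart, within the allowance; without the median added the miss is 0.7 kcal/mol; this step is itself among the 72 steps counted.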